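Student: How much does the barrier of this step depend on the level of theory?

Tutor: Start with the ring of atoms in which the bonds change, and read it from the reaction as drawn: `N#C/[CH:5]=[CH:1]/[CH:9]=[CH2:8].CCOC(=O)[C:3]#[C:7]C(F)(F)F>>CCOC(=O)[C:3]1=[C:7](C(F)(F)F)[C@@H:5](C#N)[CH:1]=[CH:9][CH2:8]1`. At the saddle point the reacting atoms form a ring of six atoms: C8, C9, C1, C5, C7 and C3. Walk round it slowly. C8 is the methylene end of the diene, and C5 is its other end, the carbon that carries the cyano group. On the alkyne, C3 carries the ester group and C7 the trifluoromethyl group. Two bonds form, C8-C3 and C5-C7, and the product has a new six-membered ring. C9-C1 rises to a double bond, while C8-C9 and C1-C5 drop to single bonds. The triple bond C3-C7 ends up as a double bond. The step drawn here, read from left to right, is a Diels-Alder reaction with an alkyne as the dienophile. Turning an acyl group about its bond to the alkyne carbon can give more than one saddle point, and only one of them is given here, so its barrier is not shown to be the lowest; in a check of twelve reactions of ester and ketone alkynes (b3lyp-d3bj with def2-svp, three starts each, one group turned) two or three were found, the next about as high as the lowest on ten.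

Now to your question. The saddle point and the minima on both sides were optimised at B3LYP-D3(BJ)/def2-SVP, and every other level in this answer is a single point on those geometries. How far does the barrier shift at each other level, and in which direction? How high is it at each of them? And what is the reaction energy? One convention comes first: unless something else is named, an energy here is an electronic energy at B3LYP-D3(BJ)/def2-SVP in the gas phase and a barrier is counted from the separated molecules.

Begin with the dispersion term of the geometry's own level: at B3LYP-D3(BJ)/def2-SVP, in electronic energy, the D3(BJ) dispersion term lowers the barrier, counted from the separated molecules, by 10.6 kcal/mol. Next comes a change of basis set alone: from B3LYP-D3(BJ)/def2-SVP to B3LYP-D3(BJ)/6-31G(d)//B3LYP-D3(BJ)/def2-SVP the barrier, counted from the separated molecules, moves by 1.0 kcal/mol: the two values count as about the same; both barriers are in electronic energy in the gas phase. Then take another functional with another basis set: from B3LYP-D3(BJ)/def2-SVP to PBE0-D3(BJ)/def2-TZVP//B3LYP-D3(BJ)/def2-SVP the barrier, counted from the separated molecules, rises by 1.7 kcal/mol; both barriers are in electronic energy in the gas phase. The remaining case is another functional on the original basis set: from B3LYP-D3(BJ)/def2-SVP to ωB97X-D/def2-SVP//B3LYP-D3(BJ)/def2-SVP the barrier, counted from the separated molecules, rises by 4.2 kcal/mol; both barriers are in electronic energy in the gas phase.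

And the barriers themselves? The barrier in electronic energy above the separated molecules in the gas phase, always with the saddle point and the minima on both sides as optimised at B3LYP-D3(BJ)/def2-SVP, comes to 11.9 kcal/mol at B3LYP-D3(BJ)/def2-SVP, 22.5 kcal/mol at B3LYP/def2-SVP, 10.9 kcal/mol at B3LYP-D3(BJ)/6-31G(d), 13.6 kcal/mol at PBE0-D3(BJ)/def2-TZVP and 16.1 kcal/mol at ωB97X-D/def2-SVP.

Now the reaction energies, in the same order. The drawn step has a -64.3 kcal/mol reaction energy between the separate, relaxed molecules of the two sides, in electronic energy at B3LYP-D3(BJ)/def2-SVP in the gas phase. Beside it stands a -53.6 kcal/mol reaction energy between the separate, relaxed molecules of the two sides, in electronic energy at B3LYP/def2-SVP//B3LYP-D3(BJ)/def2-SVP in the gas phase. Next comes a -63.9 kcal/mol reaction energy between the separate, relaxed molecules of the two sides, in electronic energy at B3LYP-D3(BJ)/6-31G(d)//B3LYP-D3(BJ)/def2-SVP in the gas phase. After that stands a -66.3 kcal/mol reaction energy between the separate, relaxed molecules of the two sides, in electronic energy at PBE0-D3(BJ)/def2-TZVP//B3LYP-D3(BJ)/def2-SVP in the gas phase. Closing the set is a -71.5 kcal/mol reaction energy between the separate, relaxed molecules of the two sides, in electronic energy at ωB97X-D/def2-SVP//B3LYP-D3(BJ)/def2-SVP in the gas phase.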